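`C[CH:9]=[N+:7]=[N-:6].C[C:5]#[C:4]C(F)(F)F`

One position varies here, and I start there: the group on C4. Four groups are tried on it: trifluoromethyl, methoxy, methoxymethyl and hydroxymethyl. Everything else stays the same from member to member. I write out the reaction for the trifluoromethyl member: `C[CH:9]=[N+:7]=[N-:6].C[C:5]#[C:4]C(F)(F)F>>C[C@@H:9]1[N:7]=[N:6][C:5](C)=[C:4]1C(F)(F)F`.

Now I read it. On the left stands the diazo compound `C[CH:9]=[N+:7]=[N-:6]`, and all four members share it. Its three reacting atoms form a chain: C9, N7, N6. C9 carries one hydrogen and a methyl group. N7 bears the positive formal charge and N6 the negative one. Beside it stands the alkyne `C[C:5]#[C:4]C(F)(F)F`. C4 and C5 are joined by a triple bond. C5 carries a methyl group. C4 carries the group that varies.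

What must happen? Two bonds form: C9-C4 and N6-C5. The two ends of the chain meet the two ends of the triple bond. No atom leaves. The product is `C[C:5]1=[C:4](C(F)(F)F)[C@H:9](C)[N:7]=[N:6]1`, with one ring of five atoms: C9, N7, N6, C5 and C4. I check the drawn bonds. C9-N7 drops to a single bond. C4-C5 is triple on the left and double in the ring. The formal charges are gone on the right. C9 is now a ring carbon that still carries its hydrogen and its methyl group.

That much is common ground. In all four members the reacting atoms form a ring of five atoms at the transition state, and the same two bonds form.

Now the differences. All of them sit on C4, so each group stands directly on a reacting atom, the one that takes the new bond from C9. I draw the other three alkynes. The methoxy member has `C[C:5]#[C:4]OC`. An oxygen stands directly on C4, and a methyl group stands on that oxygen. The methoxymethyl member has `C[C:5]#[C:4]COC`. The hydroxymethyl member has `C[C:5]#[C:4]CO`. In these two a methylene carbon stands on C4, and the oxygen sits on that methylene. They part only at the end of the group: a methyl group on the oxygen in one, a hydrogen on the oxygen in the other. In the trifluoromethyl member a carbon stands on C4 as well, and it carries three fluorines.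

I sort them by the drawing. By the atom attached to C4, three members have carbon and one has oxygen. By the heteroatoms in the group, three members have oxygen and one has fluorine. The methoxymethyl and hydroxymethyl members form the closest pair as drawn.

Two questions are open. How high is each barrier? Which other quantity changes along with it? I take them in that order, and the second one quantity at a time.

I fix the terms of the energies now: unless something else is named, an energy here is an electronic energy at ωB97M-V/def2-TZVP on geometries from B3LYP-D3(BJ)/def2-SVP in the gas phase and a barrier is counted from the separated molecules. How high are the four barriers? In the calculation, in rising order of the barrier in electronic energy above the separated molecules at ωB97M-V/def2-TZVP//B3LYP-D3(BJ)/def2-SVP in the gas phase: the trifluoromethyl member, 9.7 kcal/mol; the methoxymethyl member, 13.4 kcal/mol, and the methoxy member, 13.6 kcal/mol, about the same; the hydroxymethyl member, 15.4 kcal/mol. The spread across the group comes out as a range of 5.7 kcal/mol between the lowest and the highest value of the barrier in electronic energy above the separated molecules at ωB97M-V/def2-TZVP//B3LYP-D3(BJ)/def2-SVP in the gas phase in the series. Beside it I put a range of 6.2 kcal/mol between the lowest and the highest value of the barrier in electronic energy above the separated molecules at B3LYP-D3(BJ)/def2-SVP in the gas phase in the series.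

Now I leave the heights and go to the structures at the saddle point. I begin with one length. C9-C4 is the new bond at the atom that carries the group. How long is it at the transition state? In rising order of the length of C9-C4 at the transition state: the methoxy member, 2.21 Å; the methoxymethyl member, 2.27 Å, and the hydroxymethyl member, 2.28 Å, and the trifluoromethyl member, 2.28 Å, about the same.

Next comes the question of how far the new bonds have come. I need a scale for that: bond orders are Wiberg bond orders in the IAO basis, at B3LYP-D3(BJ)/def2-SVP. Where does the saddle point stand on the path? The transition state is early in all four members. How far, member by member? On average the two forming bonds stand at 24% of their change in bond order at the transition state of the trifluoromethyl member, and on average the two forming bonds stand at 23% of their change in bond order at the transition state of the methoxy member. For the pair with the oxygen on the methylene, on average the two forming bonds stand at 25% of their change in bond order at the transition state of the methoxymethyl member, and on average the two forming bonds stand at 26% of their change in bond order at the transition state of the hydroxymethyl member.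

The methoxy member is the one with oxygen directly on C4. I take its two new bonds one by one. C9-C4 has made 28% of its change in bond order at the transition state of the methoxy member, and N6-C5 has made 18% of its change in bond order. The fluorine-bearing member gets the same look. C9-C4 has made 27% of its change in bond order at the transition state of the trifluoromethyl member, and N6-C5 has made 21% of its change in bond order.

How evenly do the two new bonds change across the four members? In rising order of the synchronicity at the transition state: the methoxy member, 0.78; the methoxymethyl member, 0.88, and the trifluoromethyl member, 0.88, and the hydroxymethyl member, 0.89, about the same.

One quantity remains, and it belongs to the two ends of the path. Every member goes from two molecules to one ring. Across the four products, in rising order of the reaction energy in electronic energy between the separate, relaxed molecules of the two sides at ωB97M-V/def2-TZVP//B3LYP-D3(BJ)/def2-SVP in the gas phase: the methoxy member, -66.3 kcal/mol; the trifluoromethyl member, -62.4 kcal/mol; the methoxymethyl member, -59.5 kcal/mol, and the hydroxymethyl member, -58.9 kcal/mol, about the same. Does the reaction energy go along with the barrier here?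

Among the four members, in three of the four pairs that differ in both, the lower barrier in electronic energy above the separated molecules at ωB97M-V/def2-TZVP//B3LYP-D3(BJ)/def2-SVP in the gas phase goes with the lower reaction energy between the separate, relaxed molecules of the two sides, in the other one with the higher; in one further pair the barrier differs though the reaction energy does not.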